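In `O=c1o[cH:6][c:4](F)[cH:7][cH:2]1.c1csc([C:3]#[CH:5])c1>>O=C1O[C@@H:6]2[C:4](F)=[CH:7][C@H:2]1[C:3](c1cccs1)=[CH:5]2` the bonds that have to be made are C2-C3 and C6-C5; no bond is broken outright, and four others change their order. As drawn, from left to right, this step is a Diels-Alder reaction of a 2-pyrone with an alkyne. The pyrone is a six-membered ring of one oxygen atom and five carbon atoms, one of them a carbonyl carbon. Going round from the carbonyl carbon, the ring runs through C2, C7, C4 and C6 to the ring oxygen. C2, C7 and C6 each bear one hydrogen atom, and C4 bears the fluorine atom. As drawn, C2-C7 and C4-C6 are the two double bonds of the diene, with C2 at the end next to the carbonyl carbon and C6 at the end next to the ring oxygen. The alkyne carries a thiophene ring on C3, joined through the ring carbon next to sulfur, and a hydrogen atom on C5. The carbon with the thiophene ring, C3, bonds to C2, and the carbon with the hydrogen atom, C5, bonds to C6. C2-C7 drops to a single bond, and so does C4-C6. C7-C4 rises to a double bond. C3-C5 drops from a triple bond to a double bond. The product holds a new six-membered carbocycle. C2 and C6 are bridgeheads of that ring, spanned by the lactone unit of carbonyl carbon and ring oxygen, and each keeps its hydrogen atom. Electronic energies in the gas phase, barriers from the separated molecules; both levels on geometries from B3LYP-D3(BJ)/def2-SVP. Between B3LYP-D3(BJ)/def2-SVP and ωB97M-V/def2-TZVP this step's barrier moves by +10.4 kcal/mol: from 14.6 kcal/mol to 25.0 kcal/mol. For that change the class's median is +4.7 kcal/mol over 163 steps computed alike; eight of ten lie between +4.0 kcal/mol and +7.1 kcal/mol; this step lies over the upper end of that span. The barrier at B3LYP-D3(BJ)/def2-SVP with the class's median added came within 2.4 kcal/mol of the barrier at ωB97M-V/def2-TZVP in eight of ten or more of these steps: allow for as much on a next step of the class. This step's own sum, 19.3 kcal/mol, misses its barrier at ωB97M-V/def2-TZVP by 5.7 kcal/mol: more than the allowance; taken as it is, the barrier at B3LYP-D3(BJ)/def2-SVP misses that at ωB97M-V/def2-TZVP by 10.4 kcal/mol; this step is itself among the 163 steps counted.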